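`CN1[CH2:4][CH:8]=[CH:6][CH2:5]1>>Cn1[cH:4][cH:8][cH:6][cH:5]1.[H][H]`

`CN1[CH2:4][CH:8]=[C:6](c2ccoc2)[CH2:5]1>>Cn1[cH:4][cH:8][c:6](-c2ccoc2)[cH:5]1.[H][H]`

Each of the two reactions drawn here, read from left to right, is a loss of dihydrogen from a five-membered ring (a 1,4-elimination across the ring).

The single change between the two structures stands on C6: the hydrogen member carries a hydrogen atom there, the 3-furyl member a 3-furyl group joined to the ring by a carbon-carbon single bond. The rest of the two reactants is the same. Each is a five-membered ring of one nitrogen and four carbons, with a methyl group on the nitrogen. The nitrogen is bonded to the two methylene carbons C4 and C5. Between these lie C8 and C6, joined by the ring's one double bond, with C8 bonded to C4 and C6 bonded to C5. In both reactions H4-C4 breaks, C5-H5 breaks, and H4-H5 forms. C4-C8 rises to a double bond, C6-C5 rises to a double bond, and C8-C6 drops to a single bond. The 3-furyl group therefore sits next to C5, a carbon that gives up a hydrogen, and two ring bonds from C4, the other such carbon. The products are dihydrogen and a pyrrole with a methyl group on its nitrogen, which in the 3-furyl member bears the 3-furyl group on C6.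

Both kinds of energy are computed on one set of geometries, optimised at B3LYP-D3(BJ)/def2-SVP, with the harmonic frequencies from there; the zero of both barriers is the reactant at its lowest located minimum; the barriers are given at B3LYP-D3(BJ)/def2-SVP, in the gas phase, all of them; which barrier is the lower is said only for gaps over 1.0 kcal/mol; 298.15 K and 1 atm, ideal gas, are the conditions of the free energies.

In electronic energy the barrier is 45.2 kcal/mol for the hydrogen member and 47.1 kcal/mol for the 3-furyl member; between the two lies a gap of 1.9 kcal/mol, the hydrogen member being the lower.

The barriers in free energy are 41.3 kcal/mol for the hydrogen member and 42.4 kcal/mol for the 3-furyl member; between the two lies a gap of 1.1 kcal/mol, the hydrogen member being the lower.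

With the change of the kind of energy the hydrogen member's barrier moves by -3.9 kcal/mol and the 3-furyl member's by -4.7 kcal/mol; the gap, the 3-furyl member's barrier less the hydrogen member's, goes from +1.9 kcal/mol to +1.1 kcal/mol: a move of 0.8 kcal/mol.

Taking the counted pairs of the class together, 213 pairs of 178 reactions, a single barrier moves by a median of 4.1 kcal/mol, the gap of a pair by a median of 0.3 kcal/mol, signs left aside; eight of ten gaps stay within 0.6 kcal/mol; counted over the 60 pairs whose gap is called in electronic energy: the same order in free energy in 41, the other order in none, too close to call in 19; this pair is one of those counted.

Where a further pair of the class comes in, the gap in free energy is estimated as the gap in electronic energy, plus or minus 0.6 kcal/mol in eight cases of ten; a barrier by itself moves by 4.1 kcal/mol in the median, at least twice as far as a gap (0.3 kcal/mol); the 0.6 kcal/mol comes from the spread of the gaps' moves and says nothing of the error of the harmonic treatment.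

This pair's own move of the gap, 0.8 kcal/mol, lies beyond the 0.6 kcal/mol that covers eight cases of ten; the pair's order holds: the hydrogen member has the lower barrier in electronic energy and in free energy.

How often such an estimate holds was counted on some computed cases of the class; for further cases it may hold less often.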